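`C[c:8]1[n:4][cH:2][cH:1][o:5]1`

Notes to self on the ring opening of the methyl-substituted five-membered heterocycle.

The bonds that change all lie in one ring of five atoms: C8, N4, C2, C1 and O5. That ring is the whole ring of the reactant `Cc1ncco1`, written with labels as `C[c:8]1[n:4][cH:2][cH:1][o:5]1`. C8 carries the methyl group and is bonded to both heteroatoms, N4 on one side and O5 on the other. C2 and C1 each carry one hydrogen; C2 is attached to N4, and C1 is attached to O5.

The product is the open chain `CC#[N+]C=C[O-]`, with labels `C[C:8]#[N+:4][CH:2]=[CH:1][O-:5]`. Reading the two drawings side by side: C8-O5 breaks, and that is the only bond that disappears from the drawing. No new bond is drawn. In the chain, C8 and N4 are joined by a triple bond, N4 has a formal positive charge, C2 and C1 are joined by a double bond, and O5 sits at the chain end on C1 with a formal negative charge. The methyl group stays on C8 throughout and takes no part.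

Questions to carry along the path. How long is C8-O5 at the two ends of the stretch in which the bonds change, and what is its bond order there? At which point of that stretch has C8-O5 come halfway? Where on the stretch does the transition state lie? Does the path run through in one go, or does it pause somewhere? How high is the barrier?

Conventions, so I do not mix things up when I come back to this: the bond orders are of Wiberg's kind, in the IAO basis and the charges are IAO charges. For the energies, what follows is electronic energy at B3LYP-D3(BJ)/def2-SVP in the gas phase wherever nothing else is named, with each barrier counted from the minimum at the reactant end of the path.

Start at the reactant end and look at the one bond that opens the ring. In the calculation, 1% into the stretch of the path in which the bonds change, the electronic energy at B3LYP-D3(BJ)/def2-SVP in the gas phase stands at 4.1 kcal/mol above the minimum at the reactant end of the path; C8-O5 is 1.44 Å long (bond order 1.04).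

Next thing to look for is the halfway mark of that bond. The calculation gives that C8-O5 reaches half of its change at 37% of the stretch of the path in which the bonds change.

Then the saddle point itself. According to the calculation, the transition state lies at 86% of that stretch. On its character, judged by how far the bond changes have come, the transition state is late. On the question of a pause, the path runs in one stage.

Now the height of the climb. The path's own value from the calculation is a barrier of 43.2 kcal/mol in electronic energy above the minimum at the reactant end of the path at B3LYP-D3(BJ)/def2-SVP in the gas phase. On the same geometries, the second calculation gives a barrier of 50.5 kcal/mol in electronic energy above the minimum at the reactant end of the path at ωB97M-V/def2-TZVP//B3LYP-D3(BJ)/def2-SVP in the gas phase.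

What remains is the product end of the stretch; look once more at the distance between C8 and O5 and at the energy there. In the calculation, 100% into the stretch of the path in which the bonds change, the electronic energy at B3LYP-D3(BJ)/def2-SVP in the gas phase stands at 43.0 kcal/mol above the minimum at the reactant end of the path; C8-O5 is 2.69 Å long (bond order 0.13).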